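`[C@H]12[C@@](C(=C)CCC2)(CC[C@H](C)[C@]1(Cc1c(OS(O)(=O)=O)c([c:5]c(CO)c1)OC[CH:8]=[CH2:4])C)C`

We look at two bonds on the board, C8-C5 and C4-C8, in the step as drawn: `[C@H]12[C@@](C(=C)CCC2)(CC[C@H](C)[C@]1(Cc1c(OS(O)(=O)=O)c([c:5]c(CO)c1)OC[CH:8]=[CH2:4])C)C>>O1c2[c:5](c(CO)cc(C[C@]3([C@@H]4[C@@](C)(C(CCC4)=C)CC[C@@H]3C)C)c2OS(=O)(=O)O)[C@H:8]([CH2:4])C1`. One bond forms, C8-C5, and none breaks. C4-C8 becomes a single bond: the drawing has it double on the left and single on the right. The drawing shows a closure of a five-membered ring by an aryl radical onto an allyl group.

What sits around the reacting atoms? C5 is a ring carbon with the radical centre drawn on it and no hydrogen. One ring neighbour of C5 carries the hydroxymethyl group, and the other carries the allyl ether oxygen. That oxygen is bonded to a methylene, and the methylene to C8. Which carbon of the allyl group does C5 bond to? The drawing tells us: C8, the inner alkene carbon, and not C4. C4 is the terminal methylene, and in the product it bears the radical centre.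

How far apart do C8 and C5 stand at the saddle point, and how much has C4-C8 stretched there? For the double bond we write down a C4-C8 distance of 1.32 Å at the start of the path. The calculation puts a C8-C5 distance of 2.31 Å in the transition structure beside C4-C8 at 1.35 Å at the transition state. The new ring then shows C8-C5 of length 1.52 Å at the path's product end and a C4-C8 distance of 1.48 Å in the path's last minimum.

What does the step cost, and what does it release? The origin of the energies and structures is a neural network potential named OrbMol v2. For the energies, barriers count from the minimum at the start of the path, as gas-phase electronic energy. The step comes with a barrier that comes to 2.4 kcal/mol. Beside it we write a reaction energy that comes to -33.3 kcal/mol from one end of the path to the other. One initial conformer stands behind the barrier. The potential mimics ωB97M-V with def2-TZVPD.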